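We begin with the ring of five atoms in which the bonds change, and we write the step out in full: `c1csc([C:2]#[N+:3][O-:4])c1.CC[C:1]#[CH:7]>>CC[c:1]1[c:2](-c2cccs2)[n:3][o:4][cH:7]1`. As drawn, from left to right, this step is a 1,3-dipolar cycloaddition of a nitrile oxide to an alkyne.

Let us read the left side. In `[O-:4][N+:3]#[C:2]c1cccs1`, C2 carries the sulfur-containing ring and is joined to N3, which is joined to O4; N3 bears a formal positive charge and O4 a formal negative one. In `[CH:7]#[C:1]CC`, C1 carries the ethyl group, C7 carries a hydrogen, and these two carbons share a triple bond. On the right, C2-C1 is a new bond and O4-C7 is a new bond. So two bonds form, and C2, N3, O4, C7 and C1 close into a ring that stays in the product, with the sulfur-containing ring on C2 and the ethyl group on C1.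

Now the questions for the board. How high is the saddle point between these two ends? When one of us says "the barrier", which number is meant? How far does that number move as we go from one kind of energy to the next?

Before any energy, we agree on terms: the level is ωB97M-V/def2-TZVP//B3LYP-D3(BJ)/def2-SVP in the gas phase, the energies are given in electronic energy and a barrier is counted from the separated molecules, unless something else is named. Our starting number is a 15.1 kcal/mol barrier above the separated molecules, in electronic energy at ωB97M-V/def2-TZVP//B3LYP-D3(BJ)/def2-SVP in the gas phase. Next we bring in zero-point energy, and we have a 15.7 kcal/mol barrier above the separated molecules, in electronic energy with zero-point energy at ωB97M-V/def2-TZVP//B3LYP-D3(BJ)/def2-SVP in the gas phase. At B3LYP-D3(BJ)/def2-SVP in the gas phase, electronic energy with zero-point energy in place of electronic energy moves the barrier, counted from the separated molecules, by 0.6 kcal/mol: the two values count as about the same.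

The enthalpy of activation is the difference in enthalpy between the saddle point and the separated molecules. Enthalpy puts the saddle point at a 15.4 kcal/mol barrier above the separated molecules, in enthalpy at ωB97M-V/def2-TZVP//B3LYP-D3(BJ)/def2-SVP in the gas phase. At B3LYP-D3(BJ)/def2-SVP in the gas phase, enthalpy in place of electronic energy moves the barrier, counted from the separated molecules, by 0.3 kcal/mol: the two values count as about the same.

Free energy is the next stop on the board, and it carries a 27.7 kcal/mol barrier above the separated molecules, in free energy (harmonic, 1 atm) at ωB97M-V/def2-TZVP//B3LYP-D3(BJ)/def2-SVP in the gas phase. At B3LYP-D3(BJ)/def2-SVP in the gas phase, free energy (harmonic, 1 atm) in place of electronic energy raises the barrier, counted from the separated molecules, by 12.6 kcal/mol. With the low modes treated after Grimme, we write down a 28.6 kcal/mol barrier above the separated molecules, in free energy (low modes after Grimme, 1 atm) at ωB97M-V/def2-TZVP//B3LYP-D3(BJ)/def2-SVP in the gas phase. At B3LYP-D3(BJ)/def2-SVP in the gas phase, free energy (low modes after Grimme, 1 atm) in place of electronic energy raises the barrier, counted from the separated molecules, by 13.5 kcal/mol.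

The standard state is the last thing we vary, and the harmonic treatment gives a 25.8 kcal/mol barrier above the separated molecules, in free energy (harmonic, 1 M) at ωB97M-V/def2-TZVP//B3LYP-D3(BJ)/def2-SVP in the gas phase. The treatment after Grimme gives a 26.7 kcal/mol barrier above the separated molecules, in free energy (low modes after Grimme, 1 M) at ωB97M-V/def2-TZVP//B3LYP-D3(BJ)/def2-SVP in the gas phase.

Where does the step lead? The path has a reaction energy that comes to -73.1 kcal/mol between the minima at the two ends of the path, in electronic energy at B3LYP-D3(BJ)/def2-SVP in the gas phase. It also has a reaction energy that comes to -78.0 kcal/mol between the minima at the two ends of the path, in electronic energy at ωB97M-V/def2-TZVP//B3LYP-D3(BJ)/def2-SVP in the gas phase.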